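`C[C:5](=[CH2:3])[CH:9]=[O:1].CCO[CH:7]=[CH2:6]`

Start with the ring in which the bonds change. At the saddle point the reacting atoms form a ring of six atoms: O1, C9, C5, C3, C6 and C7. Here is the reaction as drawn, and you can find each of those atoms in it: `C[C:5](=[CH2:3])[CH:9]=[O:1].CCO[CH:7]=[CH2:6]>>CCO[C@@H:7]1[O:1][CH:9]=[C:5](C)[CH2:3][CH2:6]1`.

As drawn, from left to right, this step is a hetero-Diels-Alder reaction of a heterodiene with an alkene.

What do you see on the left? In the first molecule, O1 is bonded to C9, C9 is bonded to C5, C5 carries the methyl group, and C3 is the methylene end attached to C5. In the second molecule, C7 carries the ethoxy group and C6 is the methylene end. What has to happen? Two bonds form: C3-C6 joins the two methylene ends, and O1-C7 joins the oxygen to the carbon with the ethoxy group. And the bonds already there? C9-O1 drops to a single bond, C3-C5 drops to a single bond, C6-C7 drops to a single bond, and C5-C9 rises to a double bond. The transition state is endo, with the ethoxy group as the reference group.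

The saddle point and the minima on both sides were optimised at B3LYP-D3(BJ)/def2-SVP, and every other level you meet below is a single point on those structures. The setting, unless another is named: electronic energy, B3LYP-D3(BJ)/def2-SVP, the gas phase, with a barrier measured from the separated molecules. So what does a change of level do to the barrier on these structures? Which way does it go, and by how much? And how high is the barrier at each level?

Take the shifts one at a time. Begin with the level that keeps the basis set: in electronic energy in the gas phase, the change from B3LYP-D3(BJ)/def2-SVP to B3LYP/def2-SVP//B3LYP-D3(BJ)/def2-SVP raises the barrier, counted from the separated molecules, by 7.0 kcal/mol. Now take the level with the other basis set: in electronic energy in the gas phase, the change from B3LYP-D3(BJ)/def2-SVP to B3LYP-D3(BJ)/6-31G(d)//B3LYP-D3(BJ)/def2-SVP moves the barrier, counted from the separated molecules, by 0.5 kcal/mol: the two values count as about the same.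

How high, then, is the barrier itself? Keeping the structures of the saddle point and of the minima on both sides as B3LYP-D3(BJ)/def2-SVP gave them, the barrier in electronic energy above the separated molecules in the gas phase is 13.3 kcal/mol at B3LYP-D3(BJ)/def2-SVP, 20.3 kcal/mol at B3LYP/def2-SVP and 12.8 kcal/mol at B3LYP-D3(BJ)/6-31G(d).

Now turn to the product `CCO[C@H]1CCC(C)=CO1` and set it against the two molecules you started from. Your reference case is a -33.3 kcal/mol reaction energy between the separate, relaxed molecules of the two sides, in electronic energy at B3LYP-D3(BJ)/def2-SVP in the gas phase. Next to it you can place a -27.6 kcal/mol reaction energy between the separate, relaxed molecules of the two sides, in electronic energy at B3LYP/def2-SVP//B3LYP-D3(BJ)/def2-SVP in the gas phase. The remaining entry is a -33.2 kcal/mol reaction energy between the separate, relaxed molecules of the two sides, in electronic energy at B3LYP-D3(BJ)/6-31G(d)//B3LYP-D3(BJ)/def2-SVP in the gas phase.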